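`C[C:6]#[N+:5][O-:9].O=C1C=C(Cl)C(=O)[CH:2]=[CH:4]1`

Which bonds have to be made here, and which broken, among C6, C2, O9 and C4? Take the reaction as drawn: `C[C:6]#[N+:5][O-:9].O=C1C=C(Cl)C(=O)[CH:2]=[CH:4]1>>C[C:6]1=[N:5][O:9][C@H:4]2C(=O)C=C(Cl)C(=O)[C@@H:2]12`. As drawn, from left to right, this step is a 1,3-dipolar cycloaddition of a nitrile oxide to an alkene. On the left you have two molecules. Acetonitrile oxide, `C[C:6]#[N+:5][O-:9]`, is a chain of C6, N5 and O9, with a methyl group on C6, a triple bond from C6 to N5, a formal positive charge on N5 and a formal negative charge on O9. Its partner, `O=C1[CH:4]=[CH:2]C(=O)C(Cl)=C1`, is a benzoquinone with one chlorine on the ring. C2 and C4 are the two carbons of the ring double bond that has no chlorine on it; each carries one hydrogen and stands next to a carbonyl carbon. The carbon bearing the chlorine lies one carbonyl group away from C2. On the right you have one molecule, `C[C:6]1=[N:5][O:9][C@H:4]2C(=O)C=C(Cl)C(=O)[C@@H:2]12`. What is new in it? C6-C2 forms, and O9-C4 forms. And what is broken? As drawn, no pair of bonded atoms comes apart. C6-N5 drops to a double bond, C2-C4 drops to a single bond, and the formal charges on N5 and O9 are gone. C6, N5, O9, C4 and C2 now make a five-membered ring, fused to the six-membered carbon ring at C2-C4. Both C2 and C4 are drawn as stereocentres. Energies, geometries and harmonic frequencies alike come from B3LYP-D3(BJ)/def2-SVP, gas phase; the class is one in which two molecules become one; for both reaction energies the reactant side's energy is taken off the product side's: a difference between the separate, relaxed molecules of the two sides. For this step the calculation gives a reaction energy of -34.2 kcal/mol in electronic energy and of -30.6 kcal/mol with zero-point energy: its correction is +3.6 kcal/mol. Joining two molecules into one turns part of their free motion into vibrations; each vibration holds zero-point energy even at absolute zero, and the product side carries more of that energy. Across all classes, over 22,029 computed steps in which two molecules become one (none larger than 28 non-hydrogen atoms), the corrections centre on a median of +4.5 kcal/mol, with four in five between +3.4 kcal/mol and +5.6 kcal/mol; so a step of no known class is estimated by its electronic reaction energy plus 4.5 kcal/mol, with 1.1 kcal/mol as the margin. That margin comes from the classes counted, most of them cycloadditions, and holds less often outside them. Among 1,539 counted steps of this class the median correction is +3.8 kcal/mol; +3.0 kcal/mol to +4.6 kcal/mol holds four in five; the step told here stands inside that range. With the class known, add 3.8 kcal/mol to a further step's electronic reaction energy to get the one with zero-point energy, with a margin of 0.8 kcal/mol, as far as that range reaches from the median; the two margins come from how far the corrections scatter; the error of the level itself is in neither. This step by the coarser rule: -29.7 kcal/mol, against -30.6 kcal/mol from the calculation, a gap of 0.9 kcal/mol, inside that rule's margin of 1.1 kcal/mol. Worked with the class's median, -34.2 kcal/mol plus 3.8 kcal/mol comes to -30.4 kcal/mol, 0.2 kcal/mol from the computed -30.6 kcal/mol, inside the class's margin of 0.8 kcal/mol; here the class's rule comes nearer. With the geometries unchanged, a better level, ωB97M-V/def2-TZVP, gives this step an electronic reaction energy of -41.3 kcal/mol.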